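Which bonds have to be made and broken, label by label, in `O=[N+]([O-])c1cccc(-c2cc[n:5][c:2]([N:9]=[N+:4]=[N-:7])c2)c1>>O=[N+]([O-])c1cccc(-c2cc[n:5]3[n:7][n:4][n:9][c:2]3c2)c1`?

As drawn, from left to right, this step is an azide-tetrazole ring closure.

What is made, and what is broken? N5-N7 forms, and no bond breaks.

What does the reactant hold at these atoms? The reactant is a pyridine with N5 as its ring nitrogen. C2, a neighbour of N5 in that ring, carries the azide group through N9. The chain of the azide group runs from N9 over N4 to N7, with a positive formal charge on N4 and a negative one on N7. The ring carbon opposite N5 bears a phenyl ring, and this phenyl ring has a nitro group meta to the link between the two rings.

Which ring does the new bond close? N5, C2, N9, N4 and N7 stand in a row, so joining the two ends of that row closes a five-membered ring.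

What does the product look like? The new ring holds four nitrogens and one carbon, a tetrazole ring, and it shares C2 and N5 with the six-membered ring. N5 now has three ring bonds. C2-N9 gains double-bond character. The formal charges on N4 and N7 are gone from the product as drawn.

A barrier is counted from the reactant at its lowest located minimum; nothing was optimised in a solvent model: the gas-phase geometries are kept, and the energy in such a model is computed on them as they are; the level is B3LYP-D3(BJ)/def2-SVP throughout, and the kind of energy is electronic. For this step the calculation gives a barrier of 20.8 kcal/mol in the gas phase and of 19.3 kcal/mol in a conductor-like polarizable continuum model of acetonitrile; that makes a shift of -1.5 kcal/mol. Taking the 414 counted steps of the class together, the median shift of the barrier is -1.2 kcal/mol; eight of ten lie between -1.8 kcal/mol and -0.5 kcal/mol; this step, itself counted, lies within that span. For a further step that belongs to this class, its barrier in the gas phase less 1.2 kcal/mol stands for the one in the conductor-like model of acetonitrile, in most cases within 0.7 kcal/mol, the farthest that the span runs from its median; what the margin covers is the shift's spread among the counted steps, not a model's error; more than half of the median shift is margin here (0.7 kcal/mol of 1.2 kcal/mol): the direction carries to a further step, the size much less so. This step's barrier by the rule is 20.8 kcal/mol less 1.2 kcal/mol, which is 19.6 kcal/mol, and the calculation in the conductor-like model of acetonitrile has 19.3 kcal/mol, a distance of 0.3 kcal/mol, inside the margin; with nothing taken off the gap would be 1.5 kcal/mol.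

How often such an estimate holds was counted on some computed cases of the class; for further cases it may hold less often.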